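`O=[C:1]1[CH2:4][C@:8](c2ccc(Br)cc2)(C(F)(F)F)[O:7]1`

Take the bonds C4-C8 and O7-C1, and find them in the reaction as drawn: `O=[C:1]1[CH2:4][C@:8](c2ccc(Br)cc2)(C(F)(F)F)[O:7]1>>O=[C:1]=[CH2:4].FC(F)(F)[C:8](c1ccc(Br)cc1)=[O:7]`. As drawn, from left to right, this step is a [2+2] cycloreversion of a beta-lactone to a ketene and a carbonyl compound.

What do you have on the left? One molecule, and it holds a four-membered ring. Walk round that ring and you meet C1, C4, C8 and O7, with O7 joined back to C1. C1 is a carbonyl carbon: it carries a doubly bonded oxygen outside the ring, and O7 is the ring oxygen of a cyclic ester. C4 is a methylene group with two hydrogens. C8 carries four different partners, namely C4, O7, a trifluoromethyl group and a para-bromophenyl ring, and the drawing fixes its configuration as a stereocentre.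

What do you have on the right? Two separate molecules. One is ketene itself, a chain of C4, C1 and the carbonyl oxygen. The other is an aryl trifluoromethyl ketone, with C8 as its carbonyl carbon and O7 as its carbonyl oxygen.

Which bonds are gone? C4-C8 breaks and O7-C1 breaks, and these two cuts divide the ring into the two product molecules. What is new on the product side? No new pair of atoms becomes bonded, but C4-C1 rises to a double bond and C8-O7 rises to a double bond. You can also see that C8 has three partners on the product side, and its stereocentre is gone.

One set of geometries, optimised at B3LYP-D3(BJ)/def2-SVP, serves both levels; each reaction energy is taken between the separate, relaxed molecules of the two sides; the energies are electronic, in the gas phase. From B3LYP-D3(BJ)/def2-SVP to B3LYP-D3(BJ)/def2-TZVP this step's reaction energy goes from 30.4 kcal/mol to 23.5 kcal/mol, a shift of -6.9 kcal/mol. In this class, with 167 steps counted, the median shift is -5.9 kcal/mol, with eight of ten between -7.3 kcal/mol and -5.4 kcal/mol; this step is among those counted and lies inside that span. As to a further step of the class, take 5.9 kcal/mol off the value at B3LYP-D3(BJ)/def2-SVP, and the result estimates that step's reaction energy at B3LYP-D3(BJ)/def2-TZVP, give or take 1.4 kcal/mol, as far as that span reaches from the median; such a margin covers the move from one level to the other and says nothing of the error left at the second. This step by the rule: 30.4 kcal/mol less 5.9 kcal/mol comes to 24.5 kcal/mol, where B3LYP-D3(BJ)/def2-TZVP gives 23.5 kcal/mol, 1.0 kcal/mol away, inside the margin. B3LYP-D3(BJ)/def2-TZVP puts this step's reaction energy too low: on the same geometries ωB97M-V/def2-TZVP gives +31.8 kcal/mol.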